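Which bonds between the named atoms have to be made and broken in `C=[CH:5]C.N[C:9](=O)[N:4](O)O>>C=[C:5](C)[N:4](O)O.N[CH:9]=O`, and what does the barrier of this step come to at two kinds of calculation? A carbon-hydrogen bond forms, a carbon-nitrogen bond forms, a carbon-hydrogen bond breaks and a carbon-nitrogen bond breaks: this step and the other members of its class, steps that start from two molecules, taken from a public data set and computed anew, share this pattern of bonds. Of a structure only the changing bonds, and which of them have an atom in common, decide on membership; 9 non-hydrogen atoms is the largest member's size.

H5-C9 forms, C5-N4 forms, C5-H5 breaks and N4-C9 breaks. One reactant is propene: C5 is its middle alkene carbon, double-bonded to a methylene end and bearing a methyl group and the hydrogen H5. The other reactant is a urea with two hydroxy groups on one nitrogen. Its carbonyl carbon C9 carries an amino group and a doubly bonded oxygen and is joined to N4, and N4 bears the two hydroxy groups. Every species is neutral as drawn. At the saddle point the reacting atoms form a ring of four atoms, which runs C5, H5, C9, N4. The new bonds give two molecules: in one, the alkene carbon C5 bears N4 with its hydroxy groups; in the other, formamide, C9 bears the former H5, the amino group and the oxygen.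

Electronic energies in the gas phase, barriers from the separated molecules; both levels on geometries from B3LYP-D3(BJ)/def2-SVP. At B3LYP-D3(BJ)/def2-SVP this step's barrier is 75.6 kcal/mol, at ωB97M-V/def2-TZVP 84.6 kcal/mol: a move by +9.0 kcal/mol. Of its class 60 steps are computed alike: for them that move has a median of +6.6 kcal/mol, and eight of ten lie between +4.9 kcal/mol and +11.8 kcal/mol: this step lies inside that span. To estimate the barrier at ωB97M-V/def2-TZVP of a next step computed alike, take its barrier at B3LYP-D3(BJ)/def2-SVP, add the median of the class and keep 5.2 kcal/mol as allowance; eight of ten or more of the counted steps lay inside. This step itself: 75.6 kcal/mol at B3LYP-D3(BJ)/def2-SVP against 84.6 kcal/mol at ωB97M-V/def2-TZVP, 9.0 kcal/mol apart; with the median added 82.2 kcal/mol, 2.4 kcal/mol apart: within the allowance. This step is one of the 60 steps counted.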